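What stands on the reacting atoms? In the diene `[CH2:7]=[CH:6][C:5](=[CH2:8])Br` a bromine sits on C5, an inner carbon, and the ends C7 and C8 are methylene groups. In the partner `[CH2:4]=[CH:9]C(=O)OC` the ester group sits on C9, and C4 is a methylene end. As drawn, C7-C9 forms and C8-C4 forms, so a six-membered carbon ring closes. C7-C6, C5-C8 and C9-C4 each drop to a single bond, and C6-C5 rises to a double bond. At the saddle point the reacting atoms form a ring of six atoms, in the exo shape with the s-cis arrangement.

How high would the climb be, judged from the drawings alone? The forecaster reasoned that the bromine polarises the diene only mildly. It reasoned that the s-cis form of the acrylate costs nothing extra. The barrier was expected to be that of moderately activated partners. The forecaster argued that trading two pi bonds for two sigma bonds should release much energy, and that the two substituents would change this balance little.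

Before any number, what is being counted? The convention is this: barriers are counted from the separated molecules; unless something else is named they are given in electronic energy, in the gas phase, at ωB97M-V/def2-TZVP//B3LYP-D3(BJ)/def2-SVP. With that fixed, the calculation finds a 16.4 kcal/mol barrier in electronic energy above the separated molecules at ωB97M-V/def2-TZVP//B3LYP-D3(BJ)/def2-SVP in the gas phase. On the height of the climb, the blind forecast of 19.0 kcal/mol for the barrier in electronic energy above the separated molecules at ωB97M-V/def2-TZVP//B3LYP-D3(BJ)/def2-SVP in the gas phase lies 2.6 kcal/mol over the calculated value. The products come next, with a -48.4 kcal/mol reaction energy in electronic energy between the separate, relaxed molecules of the two sides at ωB97M-V/def2-TZVP//B3LYP-D3(BJ)/def2-SVP in the gas phase. The blind forecast of -38.0 kcal/mol for the reaction energy in electronic energy between the separate, relaxed molecules of the two sides at ωB97M-V/def2-TZVP//B3LYP-D3(BJ)/def2-SVP in the gas phase lies 10.4 kcal/mol over the calculated value.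

From which starting point does the count run? The two partners can also meet in a complex, and from there the same saddle point shows a 19.0 kcal/mol barrier in electronic energy above the complex of the two partners at ωB97M-V/def2-TZVP//B3LYP-D3(BJ)/def2-SVP in the gas phase.

What do other levels make of the same geometries? Side by side, the barrier in electronic energy above the separated molecules in the gas phase, always with the saddle point and the minima on both sides as optimised at B3LYP-D3(BJ)/def2-SVP, comes to 9.7 kcal/mol at B3LYP-D3(BJ)/def2-SVP, 17.4 kcal/mol at B3LYP/6-31G(d), 13.1 kcal/mol at B3LYP-D3(BJ)/def2-TZVP and 16.4 kcal/mol at ωB97M-V/def2-TZVP. Against the level of the geometry itself, going from B3LYP-D3(BJ)/def2-SVP to B3LYP/6-31G(d)//B3LYP-D3(BJ)/def2-SVP, in electronic energy in the gas phase, raises the barrier, counted from the separated molecules, by 7.8 kcal/mol. Likewise, going from B3LYP-D3(BJ)/def2-SVP to B3LYP-D3(BJ)/def2-TZVP//B3LYP-D3(BJ)/def2-SVP, in electronic energy in the gas phase, raises the barrier, counted from the separated molecules, by 3.4 kcal/mol.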